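The bonds to make can be read straight off this line: `O=[C:3]=[C:8](F)F.N#CC[C:7]#[C:2]C(F)(F)F>>N#CC[C:7]1=[C:2](C(F)(F)F)[C:3](=O)[C:8]1(F)F`. C8-C7 forms and C3-C2 forms, so you need two new carbon-carbon bonds. What else has to change? C8-C3 drops to a single bond. C2-C7, a triple bond on the left, stands as a double bond on the right. Neither of these two pairs of atoms comes apart, and each stays bonded in the product.

Now look at what each atom carries. C8 bears two fluorines, and C3 bears the oxygen, which it keeps as a carbonyl group. C2 bears the trifluoromethyl group, and C7 bears a methylene group that leads to the cyano group. The product has a four-membered ring, and you can count it yourself in the drawing.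

The step drawn here, read from left to right, is a [2+2] cycloaddition of a ketene with an alkyne to a cyclobutenone.

Where do the structures come from? The saddle point and the minima on both sides were optimised at B3LYP-D3(BJ)/def2-SVP, and that is the geometry's own level. Every other level you meet today is a single point on those geometries. That leaves you two open questions. How high is the barrier above the separated molecules? And how far does that number differ from one level to the next? One word on convention comes in here: what follows is electronic energy at B3LYP-D3(BJ)/def2-SVP in the gas phase, with each barrier counted from the separated molecules, wherever nothing else is named.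

There are five other levels, and we take the shifts before the barriers. Two of them carry the functional name of the reference and share one basis set. Take this pair one at a time. For the first, with B3LYP-D3(BJ)/def2-SVP as the reference, B3LYP/6-31G(d)//B3LYP-D3(BJ)/def2-SVP gives a barrier, counted from the separated molecules, that is 3.9 kcal/mol higher, in electronic energy in the gas phase. For the second, with B3LYP-D3(BJ)/def2-SVP as the reference, B3LYP-D3(BJ)/6-31G(d)//B3LYP-D3(BJ)/def2-SVP gives a barrier, counted from the separated molecules, that is 2.0 kcal/mol lower, in electronic energy in the gas phase.

Then come three levels that share another functional name and differ from one another in basis set. Opening this trio, with B3LYP-D3(BJ)/def2-SVP as the reference, M06-2X/6-31G(d)//B3LYP-D3(BJ)/def2-SVP gives a barrier, counted from the separated molecules, that is 2.3 kcal/mol higher, in electronic energy in the gas phase. Next in line, with B3LYP-D3(BJ)/def2-SVP as the reference, M06-2X/6-311+G(d,p)//B3LYP-D3(BJ)/def2-SVP gives a barrier, counted from the separated molecules, that is 5.1 kcal/mol higher, in electronic energy in the gas phase. To end the trio, with B3LYP-D3(BJ)/def2-SVP as the reference, M06-2X/def2-TZVP//B3LYP-D3(BJ)/def2-SVP gives a barrier, counted from the separated molecules, that is 6.6 kcal/mol higher, in electronic energy in the gas phase.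

So what are the barriers themselves? Keep the same order and begin at the reference. There you find a barrier that comes to 6.3 kcal/mol above the separated molecules, in electronic energy at B3LYP-D3(BJ)/def2-SVP in the gas phase. The pair has a barrier that comes to 10.2 kcal/mol above the separated molecules, in electronic energy at B3LYP/6-31G(d)//B3LYP-D3(BJ)/def2-SVP in the gas phase, and then a barrier that comes to 4.3 kcal/mol above the separated molecules, in electronic energy at B3LYP-D3(BJ)/6-31G(d)//B3LYP-D3(BJ)/def2-SVP in the gas phase. The trio opens with a barrier that comes to 8.6 kcal/mol above the separated molecules, in electronic energy at M06-2X/6-31G(d)//B3LYP-D3(BJ)/def2-SVP in the gas phase. Next comes a barrier that comes to 11.4 kcal/mol above the separated molecules, in electronic energy at M06-2X/6-311+G(d,p)//B3LYP-D3(BJ)/def2-SVP in the gas phase. The trio ends with a barrier that comes to 12.9 kcal/mol above the separated molecules, in electronic energy at M06-2X/def2-TZVP//B3LYP-D3(BJ)/def2-SVP in the gas phase.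

And the far end of the path, the product? Here the question is how much energy separates the two sides, and the order of levels stays as it was. The reference has a -74.6 kcal/mol reaction energy between the separate, relaxed molecules of the two sides, in electronic energy at B3LYP-D3(BJ)/def2-SVP in the gas phase. The pair has a -70.7 kcal/mol reaction energy between the separate, relaxed molecules of the two sides, in electronic energy at B3LYP/6-31G(d)//B3LYP-D3(BJ)/def2-SVP in the gas phase, and then a -76.4 kcal/mol reaction energy between the separate, relaxed molecules of the two sides, in electronic energy at B3LYP-D3(BJ)/6-31G(d)//B3LYP-D3(BJ)/def2-SVP in the gas phase. The trio opens with a -76.7 kcal/mol reaction energy between the separate, relaxed molecules of the two sides, in electronic energy at M06-2X/6-31G(d)//B3LYP-D3(BJ)/def2-SVP in the gas phase. Next comes a -71.6 kcal/mol reaction energy between the separate, relaxed molecules of the two sides, in electronic energy at M06-2X/6-311+G(d,p)//B3LYP-D3(BJ)/def2-SVP in the gas phase. The trio ends with a -69.4 kcal/mol reaction energy between the separate, relaxed molecules of the two sides, in electronic energy at M06-2X/def2-TZVP//B3LYP-D3(BJ)/def2-SVP in the gas phase.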